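`Fc1ccccc1/[CH:5]=[CH:4]/[CH2:1][B:7]1OCCO1`

One bond has to be made, B7-C5, and one has to be broken, B7-C1, in the reaction `Fc1ccccc1/[CH:5]=[CH:4]/[CH2:1][B:7]1OCCO1>>Fc1ccccc1[C@@H:5]([CH:4]=[CH2:1])[B:7]1OCCO1`. As drawn, from left to right, this step is a 1,3-borotropic shift of an allylboron compound. The reactant carries no formal charge on any atom and falls into three parts. A benzene ring bears a fluorine atom on the carbon next to the ring carbon that is joined to C5. C5 bears that ring and one hydrogen, and a double bond joins it to C4, which bears one hydrogen and C1. Across the C4-C5 double bond, the benzene ring and C1 are drawn trans. C1 is a methylene carbon, bonded to C4 and to B7. B7 carries three bonds, to C1 and to two oxygen atoms, and these oxygens belong to a five-membered ring of boron, two oxygens and two methylene carbons. The carbons C1, C4 and C5 make up the allyl unit of the step: B7 leaves one end of that unit and attaches to the other, and C4, the middle atom, is bonded to boron on neither side of the arrow. With B7-C1 broken and B7-C5 formed, C1-C4 rises to a double bond and C4-C5 drops to a single bond. The fluorine, the benzene ring and the five-membered ring stand outside the bonds that change. In the product, C1 is the methylene end of a vinyl group, and C5 bears four different groups: hydrogen, the fluorinated benzene ring, the boron of the five-membered ring and that vinyl group. It is drawn as a stereocentre of one configuration, and the reactant has no such centre. The geometries come from B3LYP-D3(BJ)/def2-SVP; the barriers, electronic energies in the gas phase, count from the reactant at its lowest located minimum. At B3LYP-D3(BJ)/def2-SVP this step's barrier is 41.8 kcal/mol, at ωB97M-V/def2-TZVP 40.4 kcal/mol: a move by -1.4 kcal/mol. The 49 steps of its class computed alike show -1.6 kcal/mol in the median for that change, eight of ten between -2.9 kcal/mol and -0.7 kcal/mol: this step lies inside that span. What to allow for on a next step of this class computed alike: 1.3 kcal/mol around the barrier at B3LYP-D3(BJ)/def2-SVP with the class's median added, as in eight of ten or more of these steps. For this step too the sum came within the allowance: 40.2 kcal/mol, 0.2 kcal/mol from its barrier at ωB97M-V/def2-TZVP; with nothing added the two barriers lie 1.4 kcal/mol apart; this step is one of the 49 steps counted.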